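Bonds first. In `CC(C)O[CH2:5][C:4][Cl:6]>>CC(C)O/[CH:5]=[CH:4]/[Cl:6]`, H5-C4 forms and H5-C5 breaks. C5-C4 rises to a double bond. The partner reaction is `Cl[C:4][CH2:5]c1ccco1>>Cl/[CH:4]=[CH:5]/c1ccco1`, and there too H5 moves from C5 to C4. In each reactant, C4 carries only chlorine and C5. I fix the one change: the group on C5 is isopropoxy in one member and 2-furyl in the other. That group sits directly on C5, an atom that loses its bond to H5, and C4 is the next atom along. Now my questions. What does this change do to the barrier? How far has each bond to H5 come at each transition state? What charge sits on the reacting atoms? Where does each step end?

I take the barrier now. My convention: barriers are counted from the reactant at its lowest located minimum; unless something else is named they are given in electronic energy, in the gas phase, at ωB97M-V/def2-TZVP//B3LYP-D3(BJ)/def2-SVP. On that footing, from the 2-furyl member to the isopropoxy member the barrier in electronic energy above the reactant at its lowest located minimum at ωB97M-V/def2-TZVP//B3LYP-D3(BJ)/def2-SVP in the gas phase goes down by 3.6 kcal/mol, from 8.6 kcal/mol to 5.0 kcal/mol.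

Next, the transition states. I need terms for this part: charges are IAO charges and bond orders are Wiberg bond orders in the IAO basis, at B3LYP-D3(BJ)/def2-SVP. The group stands on C5. I start with H5-C5, the breaking bond on that carbon. The share of its change in bond order that H5-C5 has made at the transition state of the 2-furyl member, 43%, is larger than that at the transition state of the isopropoxy member, 34%. Then I take H5-C4, the forming bond on the neighbouring carbon. The share of its change in bond order that H5-C4 has made at the transition state of the 2-furyl member, 40%, is larger than that at the transition state of the isopropoxy member, 31%. Inside the isopropoxy member I set these two bonds against each other: at the transition state of the isopropoxy member, H5-C5 and H5-C4 are about equally far along. Where does each transition state sit on the path? The transition state of the isopropoxy member is early, and the transition state of the 2-furyl member is central.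

On to the charges, starting at the carbon that bears the group. The charge on C5 at the transition state of the isopropoxy member, 0.03 e, is more positive than that at the transition state of the 2-furyl member, -0.15 e. I move along to the carbon that receives the hydrogen. The charge on C4 at the transition state of the 2-furyl member, -0.28 e, and that at the transition state of the isopropoxy member, -0.29 e, are about the same. That leaves the migrating atom itself. The charge on H5 at the transition state of the isopropoxy member, 0.21 e, is more negative than that at the transition state of the 2-furyl member, 0.25 e.

Now the end of the step. Each product has C5-C4 as a double bond, with chlorine and the former H5 on C4 and the group on C5. The reaction energy in electronic energy between the separate, relaxed molecules of the two sides at ωB97M-V/def2-TZVP//B3LYP-D3(BJ)/def2-SVP in the gas phase for the isopropoxy member, -59.9 kcal/mol, is higher than that for the 2-furyl member, -61.7 kcal/mol.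

I go back to the barrier once more, and I close on it. The barrier in electronic energy above the reactant at its lowest located minimum at B3LYP-D3(BJ)/def2-SVP in the gas phase for the 2-furyl member, 8.3 kcal/mol, is higher than that for the isopropoxy member, 5.7 kcal/mol.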